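Student: How high is the barrier when `C/[CH:8]=[C:1](C)\[C:7](N)=[CH:4]\N` closes to `CC1=C(N)C(N)C1C`, and what does the transition state look like?

Tutor: Let me begin with what a forecaster thought on seeing only the two structures. The forecaster pictured a ring closure of the four-carbon chain C8, C1, C7, C4, in which the two end carbons would twist toward each other. To the forecaster, the one event that mattered was the new bond between the chain ends, with the double bonds expected to rearrange around it.

The drawn structures are plain to read. In the labelled reactant `C/[CH:8]=[C:1](C)\[C:7](N)=[CH:4]\N` the chain carries a methyl group on C8, a methyl group on C1, an amino group on C7 and an amino group on C4. In the product `C[CH:8]1[CH:4](N)[C:7](N)=[C:1]1C` these four carbons make up a four-membered ring. C4-C8 forms. C7-C4 drops to a single bond. C7-C1 rises to a double bond. C1-C8 drops to a single bond.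

From the substituents the forecaster reasoned as follows. It reasoned that both nitrogen lone pairs would feed into the open chain and stabilise it, and that the two methyl groups would add something further. The forecaster argued that closure should cut this conjugation, since the amino group on C4 would end up on a saturated ring carbon. The product was expected to keep only one enamine unit inside a small ring. The forecaster concluded that the closure should cost energy, and that the transition state would therefore be late. It expected the forming bond to be short at that point. The barrier should, in the forecaster's view, combine the intrinsic cost of such a rearrangement with the energy cost of the closure.

Now to what the calculation gives, geometry first. The reacting atoms form a ring of four atoms at the saddle point, and the path runs in one stage. The calculation finds a C4-C8 distance of 2.21 Å at the transition state, and the mode that carries the molecule across has a single imaginary frequency of 415i cm-1. Once the ring is closed, the calculation gives a C4-C8 distance of 1.59 Å at the product end of the path.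

How far has the bonding changed at the top? One convention is needed: by bond order is meant the Wiberg bond order in the IAO basis, by charge the IAO charge. The calculation gives C4-C8 with a bond order of 0.47 at the transition state, and C4-C8 has covered 47% of the way to its product bond order. Around the ring it finds C7-C4 with a bond order of 1.23, C7-C1 with a bond order of 1.47 and C1-C8 with a bond order of 1.30. The chain ends can also be asked about their charges. The calculation gives C4 with a charge of -0.04 e at the reactant end of the path and C8 with a charge of -0.16 e. At the saddle point it gives C4 with a charge of -0.04 e at the transition state and C8 with a charge of -0.17 e.

Then your question about the height. A word on the convention: what follows is electronic energy at B3LYP-D3(BJ)/def2-SVP in the gas phase wherever nothing else is named, with each barrier counted from the minimum at the reactant end of the path. The calculation gives a 33.5 kcal/mol barrier in electronic energy above the minimum at the reactant end of the path at B3LYP-D3(BJ)/def2-SVP in the gas phase. For the closure as a whole it gives a reaction energy of 6.4 kcal/mol in electronic energy between the minima at the two ends of the path at B3LYP-D3(BJ)/def2-SVP in the gas phase. Single points on the same geometry were also taken, and the same saddle point gives a barrier in electronic energy above the minimum at the reactant end of the path in the gas phase of 36.8 kcal/mol at M06-2X/def2-TZVP, 35.6 kcal/mol at ωB97M-V/def2-TZVP and 33.5 kcal/mol at B3LYP-D3(BJ)/def2-SVP.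

That leaves the guesses, one by one. On the height: the blind forecast of 37.0 kcal/mol for the barrier in electronic energy above the minimum at the reactant end of the path at B3LYP-D3(BJ)/def2-SVP in the gas phase came out 3.5 kcal/mol too high. On the forming bond: the blind forecast of 2.15 Å for C4-C8 at the transition state came out 0.06 Å too short, which counts as a hit. On the place of the saddle point along the path: the blind forecast that the transition state would be late does not hold: the transition state is central.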